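Nothing is taken on trust here, so begin where both partners are still whole. One partner is `C/[N:4]=[NH+:1]\[C-:5](C)C`. In it N4 carries a methyl group and a double bond to N1; N1 bears a hydrogen and the formal positive charge; C5, with two methyl groups, bears the formal negative charge. The other partner is methane, `[CH4:7]`, of which only C7 and one hydrogen, H7, take part. The product is `C[NH:4][NH:1][C:5](C)(C)[CH3:7]`.

What has to happen can be read off these drawings. C7-H7 breaks. N4-H7 forms, which puts the hydrogen on the nitrogen that carries the methyl group. C5-C7 forms, which puts the methyl group of methane on the carbon that already has two. In the product the three atoms N4, N1 and C5 are joined by single bonds and bear no formal charges.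

The drawings leave several things open. Where on the path does the energy reach its top? How high is that top? Where do the three pairs of atoms stand there? Does the hydrogen arrive at N4 as it leaves C7, or are these separate events? And what remains to be done near the product end?

Two conventions must be fixed, or the numbers mean nothing. On the energies: what follows is electronic energy at B3LYP-D3(BJ)/def2-SVP in the gas phase wherever nothing else is named, with each barrier counted from the complex of the two partners. On the bonds: the bond orders are of Wiberg's kind, in the IAO basis.

Now walk along the path to its top. The thing to inspect there is H7, which sits between its old partner C7 and its new partner N4, and beside it the distance from C7 to C5. The calculation finds that at 35% of the stretch of the path in which the bonds change the electronic energy at B3LYP-D3(BJ)/def2-SVP in the gas phase is 41.1 kcal/mol above the complex of the two partners, with C5-C7 at 2.61 Å (bond order 0.29), N4-H7 at 1.24 Å (0.51), C7-H7 at 1.48 Å (0.43).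

A sceptic asks next whether this height depends on the method chosen. The geometry's own method yields a barrier of 41.1 kcal/mol in electronic energy above the complex of the two partners at B3LYP-D3(BJ)/def2-SVP in the gas phase. A single-point energy on the same geometry comes out as a barrier of 41.2 kcal/mol in electronic energy above the complex of the two partners at ωB97M-V/def2-TZVP//B3LYP-D3(BJ)/def2-SVP in the gas phase.

The question about the hydrogen is still open. One point of a path says where atoms stand at that point; it says nothing about the course on either side of it. The whole path has to be consulted, and in it along the path N4-H7 and C7-H7 change together.

What is left is the product end. There the pair to look at is C5 and C7, and one may also ask how firmly N4 now has its hydrogen. Computed close to the end of the stretch, at 98% of the stretch of the path in which the bonds change the electronic energy at B3LYP-D3(BJ)/def2-SVP in the gas phase is 1.5 kcal/mol above the complex of the two partners, with C5-C7 at 1.92 Å (bond order 0.87), N4-H7 at 1.01 Å (0.89), C7-H7 at 2.04 Å (0.02).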